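`Br[c:3]1nc[cH:8][n:2][n:6]1.COc1ccc(C[C:9]#[CH:4])cc1`

C3-C9 and C8-C4 have to form and C3-N6 and N2-C8 have to break in `Br[c:3]1nc[cH:8][n:2][n:6]1.COc1ccc(C[C:9]#[CH:4])cc1>>COc1ccc(C[c:9]2[c:3](Br)nc[cH:8][cH:4]2)cc1.[N:2]#[N:6]`. The step drawn here, read from left to right, is a Diels-Alder reaction of a triazine or pyridazine with an alkyne in which dinitrogen leaves in the same kinetic step. From the saddle point the path followed at this level leads down to the aromatic ring and dinitrogen and passes the bicyclic adduct's geometry without stopping at a minimum. Partner A is `Br[c:3]1nc[cH:8][n:2][n:6]1`, which bears N2, C3, N6 and C8, and partner B is `[CH:4]#[C:9]Cc1ccc(OC)cc1`, which bears C4 and C9.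

I read the drawing the way I read any substrate, starting with what sits where. Partner A is a six-membered ring holding three nitrogens, and bromine sits on C3. C9 carries the methylene group that leads to the methoxyphenyl ring, while C4 and C8 each carry a hydrogen. The new bond C3-C9 joins the two carbons that bear groups, and C8-C4 joins the two that bear hydrogen. N2 and N6 are neighbours in the ring and leave as dinitrogen. C9 and C4 end up as ring atoms of the product, and bromine stays on C3.

That leaves plain questions about the bonds. Do the two new bonds come in at one pace? Do the ring bonds to nitrogen start to go while the new ones form?

At the saddle point the optimised structure has 2.39 Å for C3-C9 and 2.02 Å for C8-C4 and 1.37 Å for C3-N6 and 1.39 Å for N2-C8 at the transition state. Partner A starts out with C3-N6 measuring 1.33 Å at the reactant end of the path and N2-C8 measuring 1.33 Å. To put a scale on the progress of each bond: bond orders are Wiberg bond orders in the IAO basis and charges are IAO charges, at B3LYP-D3(BJ)/def2-SVP. On the side of the new bonds, C8-C4 has covered 30% of the way to its product bond order at the transition state, and C3-C9 has covered 19% of the way to its product bond order. On the nitrogen side, C3-N6 has covered 13% of the way to its product bond order, and N2-C8 has covered 18% of the way to its product bond order. On average the four forming and breaking bonds stand at 20% of their change in bond order, and the saddle point is early. As for the sequence, along the path C8-C4 changes before C3-N6, and along the path C3-C9 changes before N2-C8. The path runs in two stages through a single transition state, with no minimum between them.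

Which partner gives electrons to the other? In the calculation, partner B has given up 0.11 e of charge at the transition state, and partner A has taken up 0.11 e of charge at the transition state. Turning to the frontier orbitals, the gap from the HOMO of partner A to the LUMO of partner B at B3LYP-D3(BJ)/def2-SVP, 6.7 eV, is larger than the gap from the HOMO of partner B to the LUMO of partner A at B3LYP-D3(BJ)/def2-SVP, 3.4 eV.

Now for what all this costs. Here the level is ωB97M-V/def2-TZVP//B3LYP-D3(BJ)/def2-SVP in the gas phase, energies are told in free energy (low modes after Grimme, 1 M) and a barrier is measured from the complex of the two partners, save where something else is named. What does it take to bend each partner into shape, and what comes back once they meet? The 21.7 kcal/mol of electronic energy to distort partner A, the 13.4 kcal/mol of electronic energy to distort partner B and the electronic interaction energy of -16.3 kcal/mol between them add up to the barrier of 18.8 kcal/mol in electronic energy above the separated molecules at B3LYP-D3(BJ)/def2-SVP in the gas phase.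

How high is the climb from the complex, which is the number a synthetic chemist looks for? The calculation arrives at a 32.9 kcal/mol barrier above the complex of the two partners, in free energy (low modes after Grimme, 1 M) at ωB97M-V/def2-TZVP//B3LYP-D3(BJ)/def2-SVP in the gas phase. And where does the step end, with the new ring made and dinitrogen gone? It ends with a reaction energy of -98.7 kcal/mol between the minima at the two ends of the path, in free energy (low modes after Grimme, 1 M) at ωB97M-V/def2-TZVP//B3LYP-D3(BJ)/def2-SVP in the gas phase.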